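I start where the forecaster started. It could see the structures, the bonds that change, the level and the medium. It could see no number of the calculation.

I write the step down: `[H]/N=[CH:9]/[CH:4](N)[CH2:3][O:5]C>>[H]/N=[CH:9]/[CH2:3][CH:4](N)[O:5]C`. I read the left side. C4 carries the amino group and the imine carbon C9. C3 carries O5, the methoxy oxygen. I read the right side. C3 now carries C9, and C4 carries the amino group and O5. C3 and C4 stay bonded to each other. So C9 moves from C4 to C3, and O5 moves from C3 to C4. C3-C9 forms and C4-O5 forms. C4-C9 breaks and C3-O5 breaks. Two bonds form and two break.

Now the forecaster's line of thought. The forecaster pictured a doubly bridged, four-centre arrangement. It reasoned that C9 and O5 would each be partly bonded to C3 and C4 at the saddle. The forecaster argued that two strong sigma bonds would be stretched at once. It judged that the bridging geometry would force poor overlap at each migrating atom. The amino group on C4 should help a little as O5 arrives. The imine should allow some delocalization of charge as C9 bridges. The forecaster concluded that this help would be too small to make the step cheap. From these costs the forecaster reasoned to one figure for the barrier.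

The lengths came next in its thinking. C4-C9 and C3-O5 should each be stretched beyond a normal single bond. It reasoned that symmetric bridging would govern both lengths. The forecaster thought the symmetry of the exchange would dictate the bridged structure. It concluded that the transition state would be central.

I turn to the calculation now. I fix the terms for the energies: what follows is electronic energy at ωB97M-V/def2-TZVP on geometries from B3LYP-D3(BJ)/def2-SVP in the gas phase wherever nothing else is named, with each barrier counted from the minimum at the reactant end of the path. I take the two ends of the path. Between them the calculation gives a reaction energy in electronic energy between the minima at the two ends of the path at ωB97M-V/def2-TZVP//B3LYP-D3(BJ)/def2-SVP in the gas phase that comes to -5.9 kcal/mol. Now the climb itself. The computed path carries a barrier in electronic energy above the minimum at the reactant end of the path at ωB97M-V/def2-TZVP//B3LYP-D3(BJ)/def2-SVP in the gas phase that comes to 91.6 kcal/mol. The blind forecast of 58.0 kcal/mol for the barrier in electronic energy above the minimum at the reactant end of the path at ωB97M-V/def2-TZVP//B3LYP-D3(BJ)/def2-SVP in the gas phase lies 33.6 kcal/mol under the calculated value.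

Geometry is my next question. I begin with the bonds that must break. The reactant has a C4-C9 distance of 1.52 Å at the reactant end of the path and a C3-O5 distance of 1.40 Å. I move to the saddle point, where the optimised structure has a C4-C9 distance of 2.20 Å at the transition state. The forecast of 2.05 Å for C4-C9 is 0.15 Å shorter than the calculated value and counts as a hit. I stay at the saddle point for the carbon-oxygen bond on C3, with a C3-O5 distance of 1.95 Å. The forecast of 1.95 Å for C3-O5 is exactly the calculated value and counts as a hit.

Now the bonds that must form. The same structure holds a C3-C9 distance of 1.94 Å and a C4-O5 distance of 2.41 Å. The forecaster's guess of symmetric bridging does not hold: C9 and O5 each lie closer to C3 than to C4. The product has a C3-C9 distance of 1.50 Å at the product end of the path and a C4-O5 distance of 1.43 Å.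

Lengths alone leave me short of the electronic picture. I need two more measures, and I define them now: the charges are IAO charges and the bond orders are of Wiberg's kind, in the IAO basis, at B3LYP-D3(BJ)/def2-SVP. I pair each charge with its reactant value. The reactant has O5 with a charge of -0.38 e at the reactant end of the path, and the saddle point has O5 with a charge of -0.62 e at the transition state. The reactant also has C4 with a charge of -0.03 e at the reactant end of the path, and the saddle point has C4 with a charge of 0.13 e at the transition state.

Then the bond orders. For the pair that breaks, the bond order of C3-O5 at the transition state, 0.33, is larger than that of C4-C9, 0.23. For the pair that forms, the bond order of C3-C9 at the transition state, 0.46, is larger than that of C4-O5, 0.12. How far has each bond come? C4-C9 has made 77% of its change in bond order at the transition state, and C3-O5 has made 68% of its change in bond order. C3-C9 has made 45% of its change in bond order, and C4-O5 has made 9% of its change in bond order. On average the four forming and breaking bonds stand at 50% of their change in bond order. The computed structure also has a synchronicity of 0.70 at the transition state. The path runs in one stage.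

Where on the path does the transition state stand? The blind forecast that the transition state would be central holds: this is a central transition state.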